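`COC(OC)C(C)(C)[c:6]1[n:8][s:3][c:9](=O)[o:2]1>>COC(OC)C(C)(C)[C:6]#[N+:8][S-:3].O=[C:9]=[O:2]`

`CCC(=O)C(C)(C)[c:6]1[n:8][s:3][c:9](=O)[o:2]1>>CCC(=O)C(C)(C)[C:6]#[N+:8][S-:3].O=[C:9]=[O:2]`

Read from left to right, both reactions drawn here are of one class: each is a loss of carbon dioxide from a 1,3,4-oxathiazol-2-one to a nitrile sulfide.

The dimethoxymethyl member and the propanoyl member share one heterocycle and one set of bond changes. Each reactant contains a five-membered ring of two carbons, one nitrogen, one sulfur and one oxygen, with a carbonyl oxygen outside the ring on one of the ring carbons. Going round the ring, C6 is double-bonded to N8, N8 is joined to S3, S3 to the carbonyl carbon C9, C9 to O2, and O2 back to C6. Two bonds break, C6-O2 and S3-C9, and the ring opens into two fragments. C6-N8 becomes the triple bond of the product, and C9-O2 rises to a double bond. C6, N8 and S3 make up the nitrile sulfide, drawn with a positive charge on N8 and a negative charge on S3; C9, O2 and the carbonyl oxygen leave as carbon dioxide. C6 bears a quaternary carbon with two methyl groups. The third substituent on that carbon is the one group changed: a carbon with one hydrogen and two methoxy groups in the dimethoxymethyl member, a ketone carbonyl with an ethyl group in the propanoyl member. The changed group therefore sits one atom further off than the carbon next to C6, and it passes unaltered into the nitrile sulfide.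

One set of geometries, from B3LYP-D3(BJ)/def2-SVP, serves both levels; either member's barrier starts from the reactant at its lowest located minimum; gaps of 1.0 kcal/mol or less are left uncalled; the numbers compared are electronic energies in the gas phase.

At B3LYP/def2-SVP the barrier is 30.8 kcal/mol for the dimethoxymethyl member and 32.2 kcal/mol for the propanoyl member; between the two lies a gap of 1.4 kcal/mol, the dimethoxymethyl member being the lower.

For the dimethoxymethyl member the barrier at B3LYP-D3(BJ)/def2-SVP is 30.0 kcal/mol, for the propanoyl member it is 31.9 kcal/mol; between the two lies a gap of 1.9 kcal/mol, the dimethoxymethyl member being the lower.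

The change from B3LYP/def2-SVP to B3LYP-D3(BJ)/def2-SVP moves the dimethoxymethyl member's barrier by -0.8 kcal/mol and the propanoyl member's by -0.3 kcal/mol; with its sign, as the propanoyl member's barrier less the dimethoxymethyl member's, the gap reads +1.4 kcal/mol and then +1.9 kcal/mol: a move of 0.5 kcal/mol.

For the 189 pairs counted in this class, which 157 reactions make up, barriers move by 0.2 kcal/mol in the median, gaps by 0.1 kcal/mol, each taken without its sign; in eight of ten pairs the gap moves by 0.3 kcal/mol at most; of the 73 pairs whose gap is called at B3LYP/def2-SVP, the order at B3LYP-D3(BJ)/def2-SVP is the same in 62, the reverse in none and too close to call in 11; this pair is among those counted.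

With a further pair of the class in view, take the gap at B3LYP/def2-SVP as the estimate of the gap at B3LYP-D3(BJ)/def2-SVP, usually to within 0.3 kcal/mol; the barriers themselves move at least twice as far: 0.2 kcal/mol in the median against 0.1 kcal/mol; these numbers leave aside how near either level comes to the truth.

This pair's gap moves by 0.5 kcal/mol, beyond the allowance of 0.3 kcal/mol; and the order stands: the lower barrier is the dimethoxymethyl member's at B3LYP/def2-SVP and at B3LYP-D3(BJ)/def2-SVP.

How often such an estimate holds was counted on some computed cases of the class; for further cases it may hold less often.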